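The bonds to be made and broken stand in `C[C@@H:3]1[CH2:7][C:6](Cl)=[N:9]1>>C/[CH:3]=[N:9]/[C:6](Cl)=[CH2:7]`: C7-C3 breaks, C7-C6 rises to a double bond, N9-C3 rises to a double bond, and C6-N9 drops to a single bond. The labels need reading with care. On the left, the ring has four members. C3 carries the methyl group and a hydrogen, C7 is the methylene carbon, C6 carries the chlorine, and N9 is bonded to both C6 and C3. On the right, the same atoms form an open chain in the sequence C3, N9, C6, C7, with the methyl group still on C3 and the chlorine still on C6. The chain has a methylene end at C7. As drawn, from left to right, this step is a four-electron ring opening of a 1-azetine.

A sceptic wants to settle what has to be known before accepting any account of this step. Is there an intermediate between the two ends of the path, or a single saddle point? Where along the bond changes does the transition state lie? How high is it? What has become of C7-C3 at the places that matter, and where do the two ends of the path stand relative to each other? Only the calculation can answer these, and the structures say nothing on any of them.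

Two conventions are needed for the answers. Unless something else is named, an energy here is an electronic energy at B3LYP-D3(BJ)/def2-SVP in the gas phase, and a barrier is counted from the minimum at the reactant end of the path. The bond orders are of Wiberg's kind, in the IAO basis.

Begin with the shape of the path. The path runs in one stage. Then the place of the saddle point must be pinned down. The transition state comes at 38% of the stretch of the path in which the bonds change, and judged by how far the bond changes have come, the transition state is central.

The molecule itself has to be inspected at that place. How long is C7-C3 there, and what bond order does it keep? 38% into the stretch of the path in which the bonds change, the electronic energy at B3LYP-D3(BJ)/def2-SVP in the gas phase stands at 32.9 kcal/mol above the minimum at the reactant end of the path; C7-C3 is 2.14 Å long (bond order 0.55).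

The height still needs its own number. How high is the climb, and what does a second calculation on the same geometry give? The climb comes out as a 32.9 kcal/mol barrier in electronic energy above the minimum at the reactant end of the path at B3LYP-D3(BJ)/def2-SVP in the gas phase, and beside it stands a 35.9 kcal/mol barrier in electronic energy above the minimum at the reactant end of the path at ωB97M-V/def2-TZVP//B3LYP-D3(BJ)/def2-SVP in the gas phase.

Next comes the breaking bond itself, over the whole stretch. At what place is C7-C3 midway through its change? C7-C3 reaches half of its change at 40% of the stretch of the path in which the bonds change.

One more look at the molecule remains, at the close of the stretch. What is left of C7-C3 there? 100% into the stretch of the path in which the bonds change, the electronic energy at B3LYP-D3(BJ)/def2-SVP in the gas phase stands at 10.7 kcal/mol above the minimum at the reactant end of the path; C7-C3 is 2.66 Å long (bond order 0.11). At 100% of that stretch the path is not yet at its end: the energy there lies 14.0 kcal/mol above the minimum at the product end of the path. The calculation gives a reaction energy in electronic energy between the minima at the two ends of the path at B3LYP-D3(BJ)/def2-SVP in the gas phase that comes to -3.3 kcal/mol.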